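`CO[CH:6]=[C:2]=O.CC[C:9](C)=[C:7]=O`

C6 carries a methoxy group and a hydrogen, C9 an ethyl and a methyl group, and C2 and C7 each a doubly bonded oxygen: `CO[CH:6]=[C:2]=O.CC[C:9](C)=[C:7]=O>>CC[C@@:9]1(C)[C:2](=O)[C@H:6](OC)[C:7]1=O`.

The step drawn here, read from left to right, is a [2+2] cycloaddition of two ketenes to a cyclobutane-1,3-dione.

What is each molecule? The first ketene, `CO[CH:6]=[C:2]=O`, has C6 doubly bonded to C2; the second, `CC[C:9](C)=[C:7]=O`, has C9 doubly bonded to C7. C2 and C7 are the middle carbons of their cumulated double bonds, and C6 and C9 are the end carbons.

Which bonds change between these atoms? Two bonds form: C6-C7 forms between the methoxy-bearing carbon of the first ketene and the middle carbon of the second, and C2-C9 forms between the middle carbon of the first and the carbon of the second that bears ethyl and methyl. C6-C2 drops to a single bond, and C9-C7 drops to a single bond.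

What stands on the right? In `CC[C@@:9]1(C)[C:2](=O)[C@H:6](OC)[C:7]1=O` the ring of four carbons runs C9, C2, C6, C7, and the carbonyl carbons C2 and C7 lie opposite each other. C6 and C9 are the two stereocentres as drawn.

The zero of every barrier is the separated molecules; nothing was optimised in a solvent model: the gas-phase geometries are kept, and the energy in such a model is computed on them as they are; barriers are told in electronic energy, at B3LYP-D3(BJ)/def2-SVP.

In the gas phase this step's barrier is 12.7 kcal/mol; in a conductor-like polarizable continuum model of acetonitrile it is 9.4 kcal/mol: the change of medium shifts the barrier by -3.3 kcal/mol.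

Across the 45 steps counted in this class, the same change of medium shifts the barrier by -4.7 kcal/mol in the median, and by -6.5 kcal/mol to -3.3 kcal/mol in eight of ten; this step is one of the counted; it lies at the upper edge of that span.

Turning to a further step of this class, the estimate of the barrier in the conductor-like model of acetonitrile is the value in the gas phase less 4.7 kcal/mol; the margin on that is 1.8 kcal/mol, the farthest that the span runs from its median; the margin is on the shift alone, not on how true the continuum model is.

Carried out on this step, the rule gives 12.7 kcal/mol less 4.7 kcal/mol, that is 8.0 kcal/mol; the barrier computed in the conductor-like model of acetonitrile is 9.4 kcal/mol, a distance of 1.4 kcal/mol, inside the margin; had nothing been taken off, 3.3 kcal/mol would lie between the two.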